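`[Pd+:2]<-1(<-[P:3](CC[P:4]1(C)C)(C)C)[CH2:5][CH2:1]c1ncccc1C(c1nc(O)[nH]c1CC)=O>>[PdH+:2]<-1<-2(<-[P:4](C)(C)CC[P:3]2(C)C)<-[CH2:5]=[CH:1]1c1ncccc1C(=O)c1c([nH]c(n1)O)CC`

The walk begins at the ethyl group on the imidazole ring. That ring also carries a hydroxy group on the carbon between its nitrogens, and one of those nitrogens holds a hydrogen. The ring carbon beside the ethyl group bears a ketone, whose carbonyl carbon leads on to a pyridine ring. On the pyridine, the carbon beside the ring nitrogen holds C1, and the ketone sits on the next carbon along. C1 carries H1 and is bonded to C5, a methylene carbon at the start, and C5 is bonded to Pd2. Behind energies and geometries stands a neural network potential named OrbMol v2. In the starting complex Pd2 carries bis(dimethylphosphino)ethane. P3 and P4 each carry methyl groups and, with the bridge between them, form a chelate ring at the metal. The whole holds a single positive charge overall, and the counterion was left out. What happens here is a beta-hydride elimination at cationic palladium. By the drawing, Pd2-H1 forms, and C1-H1 breaks; C1 joins Pd2 as part of the bound alkene.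

The drawing leaves questions open. Does anything tie H1 to the metal before the step begins? At the start H1 and C1 are held by Pd2 in an agostic contact, which the drawing omits. Which groups face one another across Pd2? On Pd2, C5 lies opposite P3 at the start and the former H1 opposite P4 at the end, and no rearranged form was examined.

The geometry follows the migrating hydrogen first. C1-H1 goes from 1.19 Å in the first minimum to 1.65 Å at the transition state. Pd2-H1 is 1.60 Å at the saddle and 1.57 Å in the second minimum. Around it, the carbon frame of the alkene takes shape. In the first minimum Pd2-C1 is 2.28 Å, at the transition state 2.24 Å. Pd2-C5 runs from 2.04 Å in the first minimum to 2.14 Å at the saddle point and to 2.30 Å in the second minimum. In the first minimum C5-C1 is 1.49 Å, at the transition state 1.41 Å, in the second minimum 1.36 Å. The phosphorus atoms answer across the metal. Pd2-P4 runs from 2.24 Å through 2.31 Å at the saddle point to 2.35 Å. Pd2-P3 runs from 2.33 Å through 2.28 Å at the saddle to 2.23 Å.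

How much energy does the step need, and where does it end? OrbMol v2 approximates ωB97M-V/def2-TZVPD; a small network trained at this level on like steps corrected the electronic energies. Zero-point energy is not part of the electronic energies, while a hydrogen moves in this step. Values are gas-phase electronic energy, measured from the starting minimum, unless noted. The step has a barrier of 3.7 kcal/mol in electronic energy. A single starting conformer lies behind the barrier. The same path carries a free energy barrier of 3.2 kcal/mol at 298 K and one atmosphere (low modes after Grimme). The correction enters the electronic energy only, and the thermal terms are the potential's own. The end minus the start comes to 0.1 kcal/mol in electronic energy, and the two count as level. In free energy at 298 K, the end minus the start is 0.0 kcal/mol. Just this one step of the cycle was calculated.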